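Start with the bonds that have to be made and broken, and read them off the labels of this reaction: `C[c:6]1[cH:8][cH:2]oc(=O)[cH:9]1.C[C:4]#[C:1]C>>C[C:6]1=[CH:8][C@@H:2]2OC(=O)[C@H:9]1[C:4](C)=[C:1]2C`. The step drawn here, read from left to right, is a Diels-Alder reaction of a 2-pyrone with an alkyne.

What are you looking at on the left? One reactant is a pyrone, a six-membered ring of five carbons and one oxygen, with a carbonyl group on a ring carbon beside that oxygen. It carries a methyl group on C6. The other reactant is an alkyne with a methyl group at each end of its triple bond. And on the right? You have one product molecule, a bicycle with C2 and C9 as its bridgeheads. Three bridges join them: C8 and C6, the ring oxygen and the carbonyl carbon, and C1 and C4.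

Which bonds are new? Two bonds form, C9-C4 and C2-C1. Which are gone? You will find none that breaks outright. C9-C6 drops to a single bond, C8-C2 drops to a single bond, C6-C8 rises to a double bond, and the triple bond C4-C1 drops to a double bond. What sits at the reacting atoms? C9 bears a hydrogen and the carbonyl carbon, C2 bears a hydrogen and the ring oxygen, and C4 and C1 bear a methyl group each.

Each reaction energy is taken between the separate, relaxed molecules of the two sides; the geometries come from B3LYP-D3(BJ)/def2-SVP and stay the same at both levels; electronic energies in the gas phase are used throughout. From B3LYP-D3(BJ)/def2-SVP to B3LYP-D3(BJ)/def2-TZVP this step's reaction energy goes from -34.5 kcal/mol to -28.0 kcal/mol: a shift of +6.5 kcal/mol. Among the 389 steps counted for this class, the shift has its median at +7.0 kcal/mol; +6.3 kcal/mol to +8.0 kcal/mol holds eight of ten; among those counted, this step lies inside that span. For a further step in this class, the estimate of the reaction energy at B3LYP-D3(BJ)/def2-TZVP is the value at B3LYP-D3(BJ)/def2-SVP plus 7.0 kcal/mol; the margin is 1.0 kcal/mol, that span's farthest reach from its median; the margin is on the shift between the two levels alone, not on how accurate either level is. This step by the rule: -34.5 kcal/mol plus 7.0 kcal/mol comes to -27.5 kcal/mol; the value computed at B3LYP-D3(BJ)/def2-TZVP is -28.0 kcal/mol, 0.5 kcal/mol away, inside the margin. B3LYP-D3(BJ)/def2-TZVP puts this step's reaction energy too high: on the same geometries ωB97M-V/def2-TZVP gives -36.8 kcal/mol.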